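The bonds to make in `C/[N+:3]([CH2-:5])=[CH:8]/C#N.C1CC1[C:7]#[CH:6]>>C[N:3]1[CH2:5][C:7](C2CC2)=[CH:6][C@@H:8]1C#N` are C8-C6 and C5-C7; none is drawn as breaking. As drawn, from left to right, this step is a 1,3-dipolar cycloaddition of an azomethine ylide to an alkyne. Notes to self on the partners. The ylide is an open chain of three atoms, C5, N3 and C8. C5 is a bare methylene end with the formal negative charge. N3 holds the formal positive charge, carries a methyl group and is drawn double-bonded to C8. C8 bears one hydrogen and the cyano group. The alkyne is terminal: C6 bears its hydrogen, and C7 bears a cyclopropyl group. The cyano-bearing end of the ylide meets the terminal alkyne carbon, and the methylene end meets the carbon with the cyclopropyl group. New in the product is a five-membered ring of N3, C5, C7, C6 and C8, with a neutral amine nitrogen at N3. C6-C7 is now the ring's double bond, N3-C8 has dropped to a single bond, and C8 is a stereocentre, drawn as one enantiomer.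

Electronic energies in the gas phase, barriers from the separated molecules; both levels on geometries from B3LYP-D3(BJ)/def2-SVP. From M06-2X/def2-TZVP to ωB97M-V/def2-TZVP this step's barrier goes from 5.7 kcal/mol to 4.9 kcal/mol: by -0.8 kcal/mol. Among the 49 steps of its class computed alike the median move is -0.6 kcal/mol; between -1.1 kcal/mol and -0.4 kcal/mol lie eight of ten: this step lies inside that span. The barrier at ωB97M-V/def2-TZVP of a next step computed alike is estimated by its barrier at M06-2X/def2-TZVP with the class's median added, give or take 0.5 kcal/mol: eight of ten or more of the counted steps lay inside. Taken as it is, this step's barrier at M06-2X/def2-TZVP misses the one at ωB97M-V/def2-TZVP by 0.8 kcal/mol; the sum with the median, 5.1 kcal/mol, is 0.2 kcal/mol off, within the allowance. This step is one of the 49 steps counted.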